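Notes to self on the ring contraction of `O[c:1]1[n:3][cH:2][cH:7][nH:5]1` to `[H]/[N:5]=[CH:7]/[C@H:2]1[N:3]=[C:1]1O`. Start from what is drawn. The reactant is a five-membered ring of three carbons and two nitrogens. C1 carries the hydroxyl group and sits between the two nitrogens, N3 and N5. N5 carries a hydrogen. C2 and C7 each carry one hydrogen; C2 is joined to N3, C7 to N5. With labels, the whole step is `O[c:1]1[n:3][cH:2][cH:7][nH:5]1>>[H]/[N:5]=[CH:7]/[C@H:2]1[N:3]=[C:1]1O`.

Bond bookkeeping. C1-N5 breaks, which opens the five-membered ring. C1-C2 forms, which closes a three-membered ring out of C1, C2 and N3. In the product C1 still holds the hydroxyl group and is drawn with a double bond to N3. C2 is now a stereocentre with four single bonds. C2-C7 drops to a single bond. C7-N5 rises to a double bond, so C7 and N5 hang off the small ring as an imine arm with the hydrogen still on N5. The reacting atoms C1, C2, C7 and N5 make up a ring of four at the transition state.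

What would one guess from the structures alone? The forecaster reasoned that the reactant would give up its cyclic delocalisation and that the product would pay for a small ring holding a double bond plus an isolated imine. The forecaster thought the hydroxyl group and the hydrogen on N5 could help a little, but expected that neither would offset these costs. It therefore expected a very high barrier. The forecaster reasoned that a step so costly in energy should have a transition state close to the product. On sequence, the forecaster pictured the ring opening into a distorted chain by stretching of the link between C1 and N5, and it expected closure onto C2 only afterwards. The forecaster expected a single saddle, yet it expected the path to run in two stages.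

Conventions, so that I do not mix things up later: unless something else is named, an energy here is an electronic energy at B3LYP-D3(BJ)/def2-SVP in the gas phase, and a barrier is counted from the minimum at the reactant end of the path; the bond orders are of Wiberg's kind, in the IAO basis.

Now walk along the path, watching the two bonds at C1. Where do the atoms stand at the start of the stretch? In the calculation, 1% into the stretch of the path in which the bonds change, the electronic energy at B3LYP-D3(BJ)/def2-SVP in the gas phase stands at 30.8 kcal/mol above the minimum at the reactant end of the path; C1-C2 is 2.08 Å long (bond order 0.02), C1-N5 is 1.45 Å long (1.09). Next thing to look for is the top of the profile. According to the calculation, the transition state comes at 63% of the stretch of the path in which the bonds change. The climb comes out as a 104.8 kcal/mol barrier in electronic energy above the minimum at the reactant end of the path at B3LYP-D3(BJ)/def2-SVP in the gas phase. A single-point check on the same geometries yields a 103.6 kcal/mol barrier in electronic energy above the minimum at the reactant end of the path at ωB97M-V/def2-TZVP//B3LYP-D3(BJ)/def2-SVP in the gas phase. On the height, the blind forecast of 68.0 kcal/mol for the barrier in electronic energy above the minimum at the reactant end of the path at B3LYP-D3(BJ)/def2-SVP in the gas phase came out 36.8 kcal/mol too low. On where the top lies, the blind forecast that the transition state would be late does not hold: judged by how far the bond changes have come, the transition state is central.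

Then the product end, again with an eye on the two bonds at C1: in the calculation, 97% into the stretch of the path in which the bonds change, the electronic energy at B3LYP-D3(BJ)/def2-SVP in the gas phase stands at 80.4 kcal/mol above the minimum at the reactant end of the path; C1-C2 is 1.49 Å long (bond order 0.92), C1-N5 is 2.23 Å long (0.10).

How do the two bonds share the work? By the calculation, C1-N5 reaches half of its change at 46% of the stretch of the path in which the bonds change, and C1-C2 reaches half of its change at 64% of that stretch. On the sequence, the blind forecast that C1-N5 would change before C1-C2 along the path has the numbers leaning in its favour: they put C1-N5 ahead, though not by enough on every measure for a firm call. On the form of the path, the forecast that the path would run in two stages does not hold: the path has a single stage.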